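`[CH2:2]=[N+:9]=[N-:4].Clc1ccccc1C[C:6]#[CH:3]`

Five atoms make up the ring in which the bonds change in this case: C2, N9 and N4 from one partner, C3 and C6 from the other. One partner is `[CH2:2]=[N+:9]=[N-:4]`, in which C2 is a methylene carbon joined to N9, and N9 in turn is joined to the terminal nitrogen N4. The other is `Clc1ccccc1C[C:6]#[CH:3]`, in which C3 is the terminal carbon of the triple bond and C6 the inner one, attached through a methylene group to a benzene ring that bears chlorine ortho to that group.

The reaction as drawn is `[CH2:2]=[N+:9]=[N-:4].Clc1ccccc1C[C:6]#[CH:3]>>Clc1ccccc1C[C:6]1=[CH:3][CH2:2][N:9]=[N:4]1`. The step drawn here, read from left to right, is a 1,3-dipolar cycloaddition of a diazo compound to an alkyne.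

Reading the two sides against each other, two bonds form, C2-C3 and N4-C6. C2-N9 drops to a single bond. C3-C6 is drawn triple on the left and double on the right. N9 carries a formal positive charge and N4 a formal negative charge on the left; on the right neither has one. C3 keeps its hydrogen and C2 its two hydrogens on both sides of the arrow. The drawn product, `Clc1ccccc1C[C:6]1=[CH:3][CH2:2][N:9]=[N:4]1`, contains a ring of five atoms, and the chlorinated benzene ring and its methylene link stand outside that ring, attached at C6.

Two conventions apply from here on. Here the level is B3LYP-D3(BJ)/def2-SVP in the gas phase, energies are told in electronic energy and a barrier is measured from the complex of the two partners, save where something else is named. Bond orders are Wiberg bond orders in the IAO basis and charges are IAO charges. The path has a single stage.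

Two atom pairs are to be watched along the path, C2 with C3 and N4 with C6. 1% into the stretch of the path in which the bonds change, the electronic energy at B3LYP-D3(BJ)/def2-SVP in the gas phase stands at 10.8 kcal/mol above the complex of the two partners; C2-C3 is 2.62 Å long (bond order 0.07), N4-C6 is 2.64 Å long (0.05).

Where does the transition state lie? The transition state lies at 29% of the stretch of the path in which the bonds change. How far have the two forming bonds come there? The two forming bonds have made 25% of their change in bond order at the transition state, on average: by that measure (under 40% early, over 60% late) it is early; where it lies on the way, in per cent of the stretch, is another measure. How high is the barrier? The climb comes out as a barrier of 18.0 kcal/mol above the complex of the two partners, in electronic energy at B3LYP-D3(BJ)/def2-SVP in the gas phase. Beside it stands a barrier of 19.7 kcal/mol above the complex of the two partners, in electronic energy at ωB97M-V/def2-TZVP//B3LYP-D3(BJ)/def2-SVP in the gas phase.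

Beyond the barrier, C2-C3 and N4-C6 are again the bonds to read. 96% into the stretch of the path in which the bonds change, the electronic energy at B3LYP-D3(BJ)/def2-SVP in the gas phase stands at 40.0 kcal/mol below the complex of the two partners; C2-C3 is 1.52 Å long (bond order 1.02), N4-C6 is 1.61 Å long (0.95). From the point at 96% of that stretch the energy has 12.2 kcal/mol yet to fall to the minimum at the product end of the path. Overall the step has a reaction energy that comes to -52.2 kcal/mol between the minima at the two ends of the path, in electronic energy at B3LYP-D3(BJ)/def2-SVP in the gas phase.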